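Which bonds change in `[H]/N=[CH:7]\[CH:6]=O.C[CH2:5]C>>C[CH:5](C)[CH:6]=O.N=[CH2:7]`, and how does its barrier compare between two kinds of calculation?

H5-C7 and C5-C6 have to form, and C5-H5 and C6-C7 have to break. A carbon-carbon bond forms, a carbon-hydrogen bond forms, a carbon-carbon bond breaks and a carbon-hydrogen bond breaks: this step and the other members of its class, steps that start from two molecules, taken from a public data set and computed anew, share this pattern of bonds. For the class it counts which bonds change and which of them share an atom, nothing else in the molecules; no member has more than 10 non-hydrogen atoms.

Take the two molecules in turn. The first is a two-carbon molecule with an aldehyde at one end and an imine at the other. C6 is the aldehyde carbon, bearing one hydrogen and a double bond to oxygen. C7 is the imine carbon, bearing one hydrogen and a double bond to a nitrogen that carries its own hydrogen. A single bond, C6-C7, joins these two carbons. The second molecule is propane, and C5 is its central carbon, bearing two methyl groups, H5 and one further hydrogen. At the saddle point the reacting atoms H5, C5, C6 and C7 form a ring of four atoms. The new bond C5-C6 gives isobutyraldehyde, with C5 now carrying the formyl group, and the new bond H5-C7 gives methanimine, with C7 now a methylene end bound to nitrogen.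

Electronic energies in the gas phase, barriers from the separated molecules; both levels on geometries from B3LYP-D3(BJ)/def2-SVP. From M06-2X/def2-TZVP to ωB97M-V/def2-TZVP this step's barrier goes from 75.0 kcal/mol to 76.8 kcal/mol: by +1.8 kcal/mol. Eight of ten of the 86 steps of its class computed alike show a move between +0.8 kcal/mol and +1.9 kcal/mol, with a median of +1.5 kcal/mol: this step lies inside that span. With the median of the class added, the barrier at M06-2X/def2-TZVP met the one at ωB97M-V/def2-TZVP within 0.7 kcal/mol in eight of ten or more of the counted steps; the same sum and allowance serve for a next step computed alike. Left as it stands, this step's 75.0 kcal/mol at M06-2X/def2-TZVP lies 1.8 kcal/mol from its barrier at ωB97M-V/def2-TZVP; with the median added the sum reads 76.5 kcal/mol and misses by 0.3 kcal/mol: within the allowance. This step belongs to the 86 steps counted.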